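The forecaster could see the structures, the bonds that change, the level and the medium, and it could see no number of the calculation. The reaction as drawn is `C=C[N:1]=[N+:6]=[N-:8].C1COC(C[C:4]#[CH:3])O1>>C=C[n:1]1[n:6][n:8][cH:3][c:4]1CC1OCCO1`. The step drawn here, read from left to right, is a 1,3-dipolar cycloaddition of an azide to an alkyne. Partner A is `C=C[N:1]=[N+:6]=[N-:8]`, which bears N1, N6 and N8, and partner B is `[CH:3]#[C:4]CC1OCCO1`, which bears C3 and C4. In partner A the chain N1, N6, N8 carries a vinyl group on N1. Partner B ends in a triple bond between C3 and C4. C3 bears a hydrogen atom, and C4 bears a methylene group that leads to a five-membered ring with two oxygen atoms. Two bonds form, N1-C4 and N8-C3, and they close a new five-membered ring of N1, N6, N8, C3 and C4. The vinyl group on N1 and the methylene group on C4 thus end up on neighbouring ring atoms.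

The forecaster reasoned that the vinyl group would conjugate with the azide and steady the dipole. The forecaster judged that a saturated carbon spacer would leave partner B electronically close to an unactivated alkyne. The forecaster expected a sluggish addition with no electronic push and pull, and it guessed a barrier on that ground. The forecaster expected the vinyl group on N1 and the methylene group on C4 to press against each other at the N1-C4 contact. The forecaster reasoned that the meeting of the two terminal atoms, N8 and C3, should be the freer contact. It guessed lengths for both forming bonds on that ground, with N8-C3 the shorter and N1-C4 the longer. The forecaster pictured both forming bonds as still long at the transition state and both fragments as close to their starting geometry. Given the guessed barrier, the forecaster concluded that the transition state would be central.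

The calculation now takes over. Here the level is ωB97M-V/def2-TZVP//B3LYP-D3(BJ)/def2-SVP in the gas phase, energies are told in electronic energy and a barrier is measured from the complex of the two partners, save where something else is named. The path has a single stage. Over the whole step the calculation records a -69.5 kcal/mol reaction energy at ωB97M-V/def2-TZVP//B3LYP-D3(BJ)/def2-SVP in the gas phase, in electronic energy, between the minima at the two ends of the path. A preliminary figure for the climb is an 11.5 kcal/mol barrier at B3LYP-D3(BJ)/def2-SVP in the gas phase, in electronic energy, above the separated molecules. The step then comes out with a 24.0 kcal/mol barrier at ωB97M-V/def2-TZVP//B3LYP-D3(BJ)/def2-SVP in the gas phase, in electronic energy, above the complex of the two partners. The blind forecast of 26.0 kcal/mol for the barrier in electronic energy above the complex of the two partners at ωB97M-V/def2-TZVP//B3LYP-D3(BJ)/def2-SVP in the gas phase was 2.0 kcal/mol too high, which counts as a hit.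

Reshaping each partner for the saddle point has a price. The electronic distortion energy of partner B at B3LYP-D3(BJ)/def2-SVP in the gas phase, 8.6 kcal/mol, is smaller than that of partner A, 18.8 kcal/mol. Set against that price stands an electronic interaction energy of -15.8 kcal/mol between the two distorted partners at the transition state at B3LYP-D3(BJ)/def2-SVP in the gas phase.

The geometry of the saddle point comes next. The optimised structure has N1-C4 at 2.27 Å at the transition state. The forecast of 2.30 Å for N1-C4 was 0.03 Å too long, which counts as a hit. The remaining new bond appears as N8-C3 at 2.12 Å. The forecast of 2.15 Å for N8-C3 was 0.03 Å too long, which counts as a hit. For comparison, the path closes with N1-C4 at 1.37 Å at the product end of the path and N8-C3 at 1.36 Å.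

What of the electrons at this point? By bond order is meant the Wiberg bond order in the IAO basis, by charge the IAO charge, at B3LYP-D3(BJ)/def2-SVP. Between the frontier orbitals of the partners, the gap from the HOMO of partner B to the LUMO of partner A at B3LYP-D3(BJ)/def2-SVP, 5.8 eV, is smaller than the gap from the HOMO of partner A to the LUMO of partner B at B3LYP-D3(BJ)/def2-SVP, 7.6 eV. The charges at the saddle point give the flow: partner B has given up 0.06 e of charge at the transition state, and partner A has taken up 0.06 e of charge at the transition state.

How far have the bonds come? The new contacts stand at N1-C4 with a bond order of 0.24 at the transition state and N8-C3 with a bond order of 0.33. The bonds of the partners stand at N1-N6 with a bond order of 1.42, N6-N8 with a bond order of 2.11 and C4-C3 with a bond order of 2.54. N1-C4 has made 19% of its change in bond order, and N8-C3 has made 24% of its change in bond order. The two forming bonds have made 22% of their change in bond order on average. The calculation also assigns a synchronicity of 0.89 at the transition state. The blind forecast that the transition state would be central does not hold: the transition state is early.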